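The drawn structures set the question: `O=C(OC)/[CH:5]=[CH:8]/[C@H]1C[C@@H]2[C@](C)(CC[C@H]([C@]2(O)C)OC(=O)C)CC1.C1[CH:6]=[CH:7][CH:1]=[CH:3]1>>O[C@]1(C)[C@@H](CC[C@]2([C@H]1C[C@H]([C@@H:8]1[C@@H:5](C(=O)OC)[C@H:3]3[CH:1]=[CH:7][C@@H:6]1C3)CC2)C)OC(C)=O`. The reaction is a Diels-Alder reaction.

In the substrate, C5 and C8 are the two carbons of the double bond. C5 carries the methyl ester group. C8 carries a ring carbon of a framework of two fused six-membered rings, and that framework also bears an acetate group, a hydroxyl group and two methyl groups. In the cyclopentadiene, C6 and C7 share one double bond and C1 and C3 share the other, with C7-C1 between them. A methylene group links C3 and C6 into a ring. Two bonds form, C8-C6 and C5-C3. C5-C8 becomes single, as do C6-C7 and C1-C3, while C7-C1 becomes double. In the product, the methylene group bridges C3 and C6.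

The forecaster was shown the drawings, the changing bonds, the method and the questions, but no number. The forecaster reasoned that the ester group on C5 would polarize the alkene and make C8 the more electrophilic carbon. It reasoned that the bond from C8 to C6 should therefore be the shorter on electronic grounds. The forecaster thought that the branched ring carbon on C8 would donate slightly into the alkene and hinder approach there. That group was expected to reduce the imbalance between the two bonds and leave its direction unchanged. The forecaster concluded that the transition state would be modestly unequal, with C8-C6 the shorter bond and C5-C3 the longer.

For the energy, the forecaster judged one ester group to be moderate activation. It expected the substituent on C8 to raise the barrier. It reasoned that attraction between the two partners ahead of the reaction would add to the barrier, with part of that attraction persisting at the saddle point. The reactive diene was expected to keep the barrier in check.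

The neural network potential OrbMol v2 gave both geometries and energies. The potential was fitted to ωB97M-V/def2-TZVPD. A small network taught on related steps at the potential's target DFT level corrected geometries and energies alike. Throughout, the measure is gas-phase electronic energy, from the complex of the two partners.

The saddle point has C8-C6 of length 2.10 Å at the saddle. The forecast of 2.15 Å for C8-C6 ended up 0.05 Å too long. For the other new bond, the same structure has C5-C3 at 2.33 Å at the transition state. The guess of 2.30 Å for C5-C3 proved 0.03 Å too short. For comparison there is C8-C6 measuring 1.56 Å at the product end of the path, and C5-C3 measuring 1.56 Å at the end of the path.

In what follows, GFN2-xTB gave charges and Wiberg bond orders. The two new bonds appear as C8-C6 with a bond order of 0.39 in the transition state and C5-C3 with a bond order of 0.25. The alkene unit has C5-C8 with a bond order of 1.45. The diene unit has C6-C7 with a bond order of 1.43, C7-C1 with a bond order of 1.39 and C1-C3 with a bond order of 1.50. Between the two molecules, the substrate has taken up electron density at the saddle point, and the cyclopentadiene has given up electron density at the saddle point.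

The energies remain. The step as a whole has an energy of reaction of -22.7 kcal/mol from the first minimum to the last. For the addition of the cyclopentadiene to the substrate, the calculation gives a barrier of 20.8 kcal/mol. The blind forecast of 20.5 kcal/mol for the barrier proved 0.3 kcal/mol too low. A single arrangement and conformer of the partners was followed, and a lower one may exist. The carbonyl group on the alkene lies under the diene (endo), and the other approach is not told here.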